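`CC[C:1](=[O:6])/[CH:2]=[CH:4]\[O:9][Si:7](C)(C)C`

An ethyl group and the carbonyl oxygen O6 sit on C1, a trimethylsilyl group sits on O9 through its silicon Si7, and C2 and C4 each carry one hydrogen in the step drawn as `CC[C:1](=[O:6])/[CH:2]=[CH:4]\[O:9][Si:7](C)(C)C>>CC/[C:1]([O:6][Si:7](C)(C)C)=[CH:2]/[CH:4]=[O:9]`. As drawn, from left to right, this step is a 1,5-shift of a silyl group between the two oxygens of a silyl enol ether of a 1,3-dicarbonyl compound.

What is the reactant? In `CC[C:1](=[O:6])/[CH:2]=[CH:4]\[O:9][Si:7](C)(C)C`, C1 is a ketone carbon: it bears the ethyl group, a double bond to O6 and a single bond to C2. C2 and C4 are joined by a double bond. C4 bears O9 through a single bond, and O9 is joined to Si7 by a single bond. The atoms O6, C1, C2, C4 and O9 form an open chain, with Si7 attached at its O9 end.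

Which atoms stand outside the change? The ethyl group on C1, the hydrogens on C2 and C4, and the three methyl groups on Si7 all keep their bonds from one side of the drawing to the other.

Which bonds change? Silicon changes oxygens: O9-Si7 breaks and O6-Si7 forms. Along the chain, each bond changes its order. O6-C1 drops to a single bond, and C2-C4 drops to a single bond. C1-C2 rises to a double bond, and C4-O9 rises to a double bond.

What is new in the product? In `CC/[C:1](=[CH:2]/[CH:4]=[O:9])[O:6][Si:7](C)(C)C`, C1 bears the ethyl group and O6, which now carries the trimethylsilyl group, and C1 is doubly bonded to C2. C4 is an aldehyde carbon, with O9 as its carbonyl oxygen.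

Gas phase, electronic energies, barriers from the reactant at its lowest located minimum; the geometries come from B3LYP-D3(BJ)/def2-SVP. This step's barrier is 11.7 kcal/mol at M06-2X/def2-TZVP and 10.2 kcal/mol at ωB97M-V/def2-TZVP: it moves by -1.5 kcal/mol. Over 49 steps of the class, computed alike, that change has a median of -1.4 kcal/mol; its middle eight tenths run from -1.9 kcal/mol to -0.8 kcal/mol: this step lies inside that span. For a next step of this class computed alike: add the class's median to the barrier at M06-2X/def2-TZVP and allow for 0.6 kcal/mol: so near the sum came to the barrier at ωB97M-V/def2-TZVP in eight of ten or more of these steps. For this step the sum is 10.3 kcal/mol and the barrier at ωB97M-V/def2-TZVP 10.2 kcal/mol: 0.1 kcal/mol apart, within the allowance.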